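In the reaction as drawn, `CC/[N:5]=[N+:4](\C)[N-:6]C(C)=O.C[CH:8]=[CH2:7]>>CC[N:5]1[N:4](C)[N:6](C(C)=O)[CH2:7][C@H:8]1C`, an ethyl group sits on N5, a methyl group on N4 and an acetyl group on N6, while a methyl group sits on C8 of the alkene partner. The step drawn here, read from left to right, is a 1,3-dipolar cycloaddition of an azimine to an alkene. The left side holds two molecules. The azimine `CC/[N:5]=[N+:4](\C)[N-:6]C(C)=O` is an open chain of three nitrogens, N5, N4 and N6, with N5-N4 drawn as a double bond; N4 carries a formal positive charge and N6 a formal negative charge. The alkene `[CH2:7]=[CH:8]C` is propene, and its C8-C7 double bond ends in the methylene carbon C7. The right side holds one molecule, `CC[N:5]1[C@H:8](C)[CH2:7][N:6](C(C)=O)[N:4]1C`, a saturated five-membered ring of three adjacent nitrogens and two carbons, drawn with no formal charges. Two bonds are new on the product side: N5-C8 joins the ethyl-bearing nitrogen to the methyl-bearing carbon, and N6-C7 joins the acetyl-bearing nitrogen to the methylene carbon. No bond is gone in the drawing. N5-N4 drops to a single bond, and C8-C7 drops to a single bond. C8 is drawn as a stereocentre with one defined configuration. Only the level of the energy changes: the geometries are those of B3LYP-D3(BJ)/def2-SVP; the energies are electronic, in the gas phase; reaction energies are differences between the separate, relaxed molecules of the two sides. This step's reaction energy reads -39.6 kcal/mol at B3LYP/def2-SVP and -49.0 kcal/mol at B3LYP-D3(BJ)/def2-SVP; the shift is -9.4 kcal/mol. Within the class, over 232 counted steps, the shift has a median of -9.4 kcal/mol, eight of ten from -10.9 kcal/mol to -7.8 kcal/mol; this step is among those counted and lies inside that span. Given a further step of the class, take 9.4 kcal/mol off the value at B3LYP/def2-SVP, and the result estimates its reaction energy at B3LYP-D3(BJ)/def2-SVP, give or take 1.6 kcal/mol, as far as that span reaches from the median; the margin is on the shift between the two levels alone, not on how accurate either level is. On this step -39.6 kcal/mol less 9.4 kcal/mol gives -49.0 kcal/mol, which is the value computed at B3LYP-D3(BJ)/def2-SVP to the tenth.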